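Let us gather at the board and see what sits on the reacting atoms in `Cc1ccc([C:2]#[N+:7][N-:1]/[CH:5]=[N:9]/C)cc1>>Cc1ccc(-[c:2]2[n:9](C)[cH:5][n:1][n:7]2)cc1`. C2 carries a para-methylphenyl ring, and a triple bond joins it to N7, which bears the formal plus charge. Next to N7 stands N1 with the formal minus charge. N1 is bonded to C5, which carries one hydrogen, and C5 is double-bonded to N9, which carries a methyl group. We can trace a chain of five atoms from C2 to N9, and the drawing joins its two ends: C2-N9 forms. The product has a five-membered ring made of C2, N7, N1, C5 and N9. In that ring, C2-N7 drops to a double bond, C5-N9 drops to a single bond and N1-C5 rises to a double bond.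

The step drawn here, read from left to right, is a ring closure of an N-imidoyl nitrile imine to a 4H-1,2,4-triazole.

The saddle point and the minima on both sides are optimised at B3LYP-D3(BJ)/def2-SVP, and every other level on our board is a single point on those geometries. How high is the barrier at each level? How far apart do the numbers stand when we keep the geometries and change the level? We need a convention for the energies, so we write it at the top of the board: unless something else is named, an energy here is an electronic energy at B3LYP-D3(BJ)/def2-SVP in the gas phase and a barrier is counted from the reactant at its lowest located minimum.

We take the shifts one line at a time. Set against B3LYP-D3(BJ)/def2-SVP, B3LYP/6-31G(d)//B3LYP-D3(BJ)/def2-SVP moves the barrier, counted from the reactant at its lowest located minimum, by 0.5 kcal/mol: the two values count as about the same; both barriers are in electronic energy in the gas phase. We keep the same name on the next line and change the basis set: set against B3LYP-D3(BJ)/def2-SVP, B3LYP/def2-SVP//B3LYP-D3(BJ)/def2-SVP raises the barrier, counted from the reactant at its lowest located minimum, by 1.7 kcal/mol; both barriers are in electronic energy in the gas phase. Now we turn to a different name, and set against B3LYP-D3(BJ)/def2-SVP, PBE0-D3(BJ)/def2-SVP//B3LYP-D3(BJ)/def2-SVP moves the barrier, counted from the reactant at its lowest located minimum, by 0.2 kcal/mol: the two values count as about the same; both barriers are in electronic energy in the gas phase. On the remaining line, set against B3LYP-D3(BJ)/def2-SVP, ωB97X-D/def2-SVP//B3LYP-D3(BJ)/def2-SVP moves the barrier, counted from the reactant at its lowest located minimum, by 0.0 kcal/mol: the two values count as about the same; both barriers are in electronic energy in the gas phase.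

With the shifts on the board, we can write the barriers themselves: on the geometries optimised at B3LYP-D3(BJ)/def2-SVP, the saddle point's and those of the minima on both sides, the barrier in electronic energy above the reactant at its lowest located minimum in the gas phase comes to 6.1 kcal/mol at B3LYP-D3(BJ)/def2-SVP, 6.6 kcal/mol at B3LYP/6-31G(d), 7.8 kcal/mol at B3LYP/def2-SVP, 6.3 kcal/mol at PBE0-D3(BJ)/def2-SVP and 6.1 kcal/mol at ωB97X-D/def2-SVP.

What happens to the energy of the whole step, from open chain to closed ring? The calculation closes the ring with a reaction energy that comes to -51.6 kcal/mol in electronic energy between the reactant and the product, each at its lowest located minimum at B3LYP-D3(BJ)/def2-SVP in the gas phase. Beside it we write a reaction energy that comes to -50.2 kcal/mol in electronic energy between the reactant and the product, each at its lowest located minimum at B3LYP/6-31G(d)//B3LYP-D3(BJ)/def2-SVP in the gas phase. The next line carries a reaction energy that comes to -48.6 kcal/mol in electronic energy between the reactant and the product, each at its lowest located minimum at B3LYP/def2-SVP//B3LYP-D3(BJ)/def2-SVP in the gas phase. Under that stands a reaction energy that comes to -57.3 kcal/mol in electronic energy between the reactant and the product, each at its lowest located minimum at PBE0-D3(BJ)/def2-SVP//B3LYP-D3(BJ)/def2-SVP in the gas phase. The board ends with a reaction energy that comes to -59.9 kcal/mol in electronic energy between the reactant and the product, each at its lowest located minimum at ωB97X-D/def2-SVP//B3LYP-D3(BJ)/def2-SVP in the gas phase.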